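The forecaster thought at once of a rearrangement in which all the changes happen in one pass around a ring of reacting atoms. The starting material is `C1CCC([C:2]([CH2:5][O:9][CH:3]=[CH2:8])=[CH2:6])C1`, and the product is `C1CCC([C:2](=[CH2:5])[CH2:6][CH2:8][CH:3]=[O:9])C1`. Reading the two structures side by side, the job is plain. O9-C5 breaks, and C8-C6 forms as the new bond that ties the vinyl end to the methylene end. C3-O9 rises to a double bond, which gives the aldehyde. C5-C2 rises to a double bond as well. C8-C3 drops to a single bond, and C2-C6 drops to a single bond. The cyclopentyl ring hangs on C2 and is the same on both sides of the arrow.

The forecaster reasoned that the six atoms would pass through one cyclic transition state. It reasoned that the cyclopentyl group on C2 would have hardly any electronic say, since C2 would only hand its double bond from one neighbour to the other. The forecaster assumed that the bare vinyl part would bring no help toward an easier climb. For the boat shape, the forecaster expected the two three-atom fragments to eclipse each other, and it reasoned that this would push the barrier somewhat above what the parent system would need. On the geometry, the forecaster pictured a dissociative saddle point, where the old bond to oxygen would be clearly stretched while the new carbon-carbon bond would still be long. It thought that the boat would open the array a touch further, and it set its two distances on that reasoning. The forecaster judged that the pull of an energy-releasing reaction and the advanced bond breaking would offset each other, so that the transition state should lie midway along the path.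

Now to the calculated structure, starting with the geometry. The reacting atoms form a ring of six atoms at the saddle point, in a boat shape, and the optimised structure has a single imaginary frequency of 415i cm-1. The new carbon-carbon contact comes out as a C8-C6 distance of 2.42 Å at the transition state, to be set against a C8-C6 distance of 1.54 Å at the product end of the path. For this contact, the blind forecast of 2.30 Å for C8-C6 at the transition state came out 0.12 Å too short, which counts as a hit. The bond to oxygen starts from an O9-C5 distance of 1.42 Å at the reactant end of the path. At the saddle point the calculation finds an O9-C5 distance of 2.00 Å at the transition state. The forecast of 1.95 Å for O9-C5 came out 0.05 Å too short, which counts as a hit.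

The next question is how high the saddle point stands. A word on conventions: the level is ωB97M-V/def2-TZVP//B3LYP-D3(BJ)/def2-SVP in the gas phase and the energies are given in free energy (harmonic, 1 M), unless something else is named; a barrier is counted from the minimum at the reactant end of the path. The climb from the allyl vinyl ether comes out as a barrier of 35.9 kcal/mol in free energy (harmonic, 1 M) above the minimum at the reactant end of the path at ωB97M-V/def2-TZVP//B3LYP-D3(BJ)/def2-SVP in the gas phase. On the height of that climb, the blind forecast of 33.5 kcal/mol for the barrier in free energy (harmonic, 1 M) above the minimum at the reactant end of the path at ωB97M-V/def2-TZVP//B3LYP-D3(BJ)/def2-SVP in the gas phase came out 2.4 kcal/mol too low. The step as a whole has a reaction energy in free energy (harmonic, 1 M) between the minima at the two ends of the path at ωB97M-V/def2-TZVP//B3LYP-D3(BJ)/def2-SVP in the gas phase that comes to -17.2 kcal/mol.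

What remains is where on the way from ether to aldehyde the saddle point sits, and that is a matter of how far each bond has changed. Here by bond order is meant the Wiberg bond order in the IAO basis, by charge the IAO charge, at B3LYP-D3(BJ)/def2-SVP. The computed structure shows a bond order of 0.29 for C8-C6 at the transition state and a bond order of 0.38 for O9-C5. Counted as progress, C8-C6 has covered 30% of the way to its product bond order, while O9-C5 has covered 60% of the way to its product bond order. The four bonds that only shift their order can be read in pairs. On the side of the vinyl ether the computed structure carries a bond order of 1.42 for C3-O9 and a bond order of 1.52 for C8-C3. On the allyl side it carries a bond order of 1.39 for C5-C2 and a bond order of 1.51 for C2-C6. As for the sequence, along the path O9-C5 changes before C8-C6, and the path has a single stage. Over both bonds, the two forming and breaking bonds have made 45% of their change in bond order on average at the transition state. With regard to the place of the saddle point, the blind forecast that the transition state would be central holds: the saddle point is central.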